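Student: I keep seeing several numbers for the barrier of this one step, so which of them is the barrier?

Tutor: Take the drawn structures as your guide: `O(c1ccc2c(n1)[n:2]cc(c2)C(=O)N[C@H]1CC[C@@H](CC1)C(C)(O)C)C.[CH2:3](c1ccc(F)cc1)[Br:7]>>[C@H]1(NC(c2cc3ccc(OC)nc3[n+:2]([CH2:3]c3ccc(cc3)F)c2)=O)CC[C@@H](CC1)C(O)(C)C.[Br-:7]`. In the substrate, N2 is a ring nitrogen that carries no substituent. One of its neighbours is a ring carbon with a hydrogen, and beside that carbon stands the ring carbon with the amide group. Its other neighbour is a ring-fusion carbon, which is also bonded to the second ring nitrogen. In the fluorobenzyl bromide, C3 is a methylene carbon bearing Br7 and the fluorophenyl ring. N2-C3 forms and C3-Br7 breaks; in the products N2 has a positive formal charge and Br7 is a bromide ion. The step is a halide displacement at carbon by a pyridine-type ring nitrogen.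

So what is open? How high does the saddle point stand, in which kind of energy, and measured from what?

Let us fix one convention: gas-phase electronic energy is meant, measured from the separated molecules, if nothing else is said. Both geometries and energies were obtained with OrbMol v2, a neural network potential. In that convention the computation yields a 17.2 kcal/mol barrier in electronic energy above the isolated molecules. A single initial conformer stands behind the barrier.

Now change the kind of energy. The treatment of low modes after Grimme places each vibration's entropy between that of a harmonic oscillator and that of a free rotor, with softer vibrations closer to the rotor, while zero-point energy and enthalpy stay harmonic. With this treatment the same saddle point has a 33.0 kcal/mol barrier in free energy (1 atm, 298 K, low modes treated after Grimme) above the isolated molecules. The barrier from the separated molecules grows by 15.8 kcal/mol once free energy takes the place of electronic energy.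

Where can the count begin? The same saddle point also has a 28.9 kcal/mol barrier in electronic energy above the partners' complex. Counting from the complex of the two partners instead of the isolated molecules adds 11.7 kcal/mol to the electronic barrier. Beside these stands a 29.6 kcal/mol barrier in free energy above the complex of both partners. The potential mimics ωB97M-V in def2-TZVPD.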